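The bonds to be made in `Br[C:9]([CH:4]=[CH2:2])=[CH2:7].FC(F)(F)[CH:1]=[O:3]>>FC(F)(F)[C@@H:1]1[CH2:7][C:9](Br)=[CH:4][CH2:2][O:3]1` are C7-C1 and C2-O3, and no pair of atoms bonded on the left comes apart. The step drawn here, read from left to right, is a hetero-Diels-Alder reaction of a diene with a heterodienophile. The diene `[CH2:2]=[CH:4][C:9](=[CH2:7])Br` is a butadiene with a bromine atom on the inner carbon C9; its carbon chain runs C7, C9, C4, C2, and its two ends, C7 and C2, are methylene carbons. The other reactant, `[O:3]=[CH:1]C(F)(F)F`, is trifluoroacetaldehyde, in which the carbonyl carbon C1 bears one hydrogen and the trifluoromethyl group, and O3 is the carbonyl oxygen. Double bonds are what is gone on the product side: C7-C9 drops to a single bond, C4-C2 drops to a single bond, and C1-O3 drops to a single bond. C9-C4 rises to a double bond, next to the bromine atom on C9. The product `FC(F)(F)[C@@H:1]1[CH2:7][C:9](Br)=[CH:4][CH2:2][O:3]1` is a brominated dihydropyran, a ring of six atoms in the sequence O3, C1, C7, C9, C4, C2. In this ring, C1 is a stereocentre drawn with one configuration, bonded to hydrogen, the trifluoromethyl group, C7 and O3. The geometries come from B3LYP-D3(BJ)/def2-SVP and stay the same at both levels; by reaction energy is meant the difference between the separate, relaxed molecules of the two sides; all energies are electronic energies in the gas phase. The reaction energy of this step is -31.3 kcal/mol at B3LYP/def2-SVP, -36.6 kcal/mol at B3LYP-D3(BJ)/def2-SVP: the reaction energy shifts by -5.3 kcal/mol. For this class (648 counted steps), the shift has a median of -6.7 kcal/mol, eight of ten from -8.3 kcal/mol to -5.1 kcal/mol; this step, one of those counted, lies inside that span. Given a further step of the class, take 6.7 kcal/mol off the value at B3LYP/def2-SVP, and the result estimates its reaction energy at B3LYP-D3(BJ)/def2-SVP, with a margin of 1.6 kcal/mol, that span's farthest reach from its median; it is the shift's spread that the margin measures: how near either level comes to the true value is another matter. On this step: -31.3 kcal/mol less 6.7 kcal/mol gives -38.0 kcal/mol, where B3LYP-D3(BJ)/def2-SVP gives -36.6 kcal/mol, a gap of 1.4 kcal/mol, inside the margin.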